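How can a single saddle point carry several barriers, and which of them am I looking at?

Start with the bonds: in `O=[N+]([O-])[C@@H]1[C@@H](C2CC2)[C@H:9]2[N:4]=[N:8][C@@H:7]1[CH:5]=[N:6]2>>O=[N+]([O-])[C@@H]1[C@@H](C2CC2)[CH:9]=[N:6][CH:5]=[CH:7]1.[N:8]#[N:4]`, C7-N8 and N4-C9 break. N8 and N4 leave as `N#N`, and the remaining ring becomes `O=[N+]([O-])[C@H]1[CH:7]=[CH:5][N:6]=[CH:9][C@@H]1C1CC1`. Within that ring, C7-C5 rises to a double bond, C9-N6 rises to a double bond, and N6-C5 drops to a single bond. The step drawn here, read from left to right, is a retro-Diels-Alder loss of dinitrogen from the bicyclic adduct of an azine and an alkene.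

Your question now has several parts. How high does the saddle point stand above the reactant in bare electronic energy? What happens to that figure when the kind of energy changes, and what happens when the level of theory changes?

What follows is electronic energy at ωB97M-V/def2-TZVP on geometries from B3LYP-D3(BJ)/def2-SVP in the gas phase wherever nothing else is named, with each barrier counted from the reactant at its lowest located minimum. On that convention the step has a barrier of 10.2 kcal/mol at ωB97M-V/def2-TZVP//B3LYP-D3(BJ)/def2-SVP in the gas phase, in electronic energy, above the reactant at its lowest located minimum.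

Take the kinds of energy one at a time, starting from the bare electronic energy. Next comes a barrier of 8.4 kcal/mol at ωB97M-V/def2-TZVP//B3LYP-D3(BJ)/def2-SVP in the gas phase, in electronic energy with zero-point energy, above the reactant at its lowest located minimum. Enthalpy brings a barrier of 8.6 kcal/mol at ωB97M-V/def2-TZVP//B3LYP-D3(BJ)/def2-SVP in the gas phase, in enthalpy, above the reactant at its lowest located minimum. Free energy, with every vibration treated as harmonic, gives a barrier of 7.9 kcal/mol at ωB97M-V/def2-TZVP//B3LYP-D3(BJ)/def2-SVP in the gas phase, in free energy (harmonic, 1 atm), above the reactant at its lowest located minimum.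

The treatment of low modes after Grimme gives each vibration an entropy between that of a harmonic oscillator and that of a free rotor, closer to the rotor the softer the vibration, while zero-point energy and enthalpy stay harmonic. That treatment yields a barrier of 8.1 kcal/mol at ωB97M-V/def2-TZVP//B3LYP-D3(BJ)/def2-SVP in the gas phase, in free energy (low modes after Grimme, 1 atm), above the reactant at its lowest located minimum.

The standard state is the last thing to vary. For the harmonic treatment, the calculation has a barrier of 7.9 kcal/mol at ωB97M-V/def2-TZVP//B3LYP-D3(BJ)/def2-SVP in the gas phase, in free energy (harmonic, 1 M), above the reactant at its lowest located minimum. For the low modes, it has a barrier of 8.1 kcal/mol at ωB97M-V/def2-TZVP//B3LYP-D3(BJ)/def2-SVP in the gas phase, in free energy (low modes after Grimme, 1 M), above the reactant at its lowest located minimum.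

Now hold the geometries still and change only the level. With the saddle point and the minima on both sides kept as optimised at B3LYP-D3(BJ)/def2-SVP, the barrier in electronic energy above the reactant at its lowest located minimum in the gas phase comes to 6.8 kcal/mol at B3LYP-D3(BJ)/def2-SVP, 10.2 kcal/mol at M06-2X/6-31G(d), 9.1 kcal/mol at M06-2X/def2-TZVP and 10.2 kcal/mol at ωB97M-V/def2-TZVP. Set beside the geometry's own level, in electronic energy in the gas phase, the change from B3LYP-D3(BJ)/def2-SVP to M06-2X/6-31G(d)//B3LYP-D3(BJ)/def2-SVP raises the barrier, counted from the reactant at its lowest located minimum, by 3.4 kcal/mol. In the same way, in electronic energy in the gas phase, the change from B3LYP-D3(BJ)/def2-SVP to M06-2X/def2-TZVP//B3LYP-D3(BJ)/def2-SVP raises the barrier, counted from the reactant at its lowest located minimum, by 2.3 kcal/mol.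

Where does the step lead? The step ends with a reaction energy of -34.1 kcal/mol at B3LYP-D3(BJ)/def2-SVP in the gas phase, in electronic energy, between the minima at the two ends of the path. The same path ends with a reaction energy of -35.8 kcal/mol at ωB97M-V/def2-TZVP//B3LYP-D3(BJ)/def2-SVP in the gas phase, in electronic energy, between the minima at the two ends of the path.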